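Let us begin with what stands on the board, the step as drawn: `CC(C)/[CH:8]=[S+:1]/[O-:3].c1coc([CH:9]=[CH2:2])c1>>CC(C)[C@@H:8]1[S:1][O:3][C@@H:9](c2ccco2)[CH2:2]1`. On the left, C8 carries an isopropyl group and one hydrogen, and it is double-bonded to S1. S1 holds the formal positive charge and is bonded to O3, which holds the formal negative charge. In the partner, C9 bears the furan ring and is double-bonded to C2, a methylene end with two hydrogens and no other group. The step drawn here, read from left to right, is a 1,3-dipolar cycloaddition of a sulfine (a thiocarbonyl oxide) to an alkene.

Reading the two sides against each other, we see two bonds form, C8-C2 and O3-C9. C8-S1 drops to a single bond, and C2-C9 drops to a single bond. The drawn product is a ring of five atoms in which S1 stands between C8 and O3, while C2 links C8 to C9, with the isopropyl group still on C8 and the furan ring still on C9. Two matters are open for us: where the transition state lies on the way, and in which sequence the two new bonds change.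

We fix our convention here: barriers are counted from the complex of the two partners; unless something else is named they are given in electronic energy, in the gas phase, at B3LYP-D3(BJ)/def2-SVP. The transition state computed for this step is the exo one; the endo one lies lower in energy. For the bonds, the bond orders are of Wiberg's kind, in the IAO basis and the charges are IAO charges. We now read the pair C8-C2 and O3-C9 on the path: 3% into the stretch of the path in which the bonds change, the electronic energy at B3LYP-D3(BJ)/def2-SVP in the gas phase stands at 7.9 kcal/mol above the complex of the two partners; C8-C2 is 2.63 Å long (bond order 0.08), O3-C9 is 2.74 Å long (0.05).

Where on the way does the transition state lie? The transition state lies at 37% of the stretch of the path in which the bonds change. The calculation gives a 14.3 kcal/mol barrier in electronic energy above the complex of the two partners at B3LYP-D3(BJ)/def2-SVP in the gas phase for the climb to this saddle point. Beside it stands a 23.2 kcal/mol barrier in electronic energy above the complex of the two partners at ωB97M-V/def2-TZVP//B3LYP-D3(BJ)/def2-SVP in the gas phase. Which of the two new bonds has come further at this saddle point? C8-C2 is further along than O3-C9 at the transition state. And how far along are the bond changes there? Judged by how far the bond changes have come at the transition state, 33% on average (under 40% early, over 60% late), the transition state is early; the per cent of the stretch says where it lies on the way, which is another measure.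

Do C8-C2 and O3-C9 change together or one after the other? Along the path C8-C2 changes before O3-C9. At which point of the stretch does each new bond reach the middle of its change? C8-C2 reaches half of its change at 39% of the stretch of the path in which the bonds change, and O3-C9 reaches half of its change at 68% of that stretch. Along the path the bonds change in one stage.

Now we read the pair C8-C2 and O3-C9 once more: 97% into the stretch of the path in which the bonds change, the electronic energy at B3LYP-D3(BJ)/def2-SVP in the gas phase stands at 19.6 kcal/mol below the complex of the two partners; C8-C2 is 1.54 Å long (bond order 0.99), O3-C9 is 1.65 Å long (0.82). Note that at 97% of that stretch the path is not yet at its end: the energy there lies 9.6 kcal/mol above the minimum at the product end of the path. The step as a whole comes out with a -29.2 kcal/mol reaction energy in electronic energy between the minima at the two ends of the path at B3LYP-D3(BJ)/def2-SVP in the gas phase. The def2-SVP basis is too small for the bonds of oxidised sulfur. This step's reaction energy is better taken from ωB97M-V/def2-TZVP, which on the same geometries gives -24.6 kcal/mol.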